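A: The forecaster had the structures, the bonds that change, the level and the medium. It had no number of the calculation, neither an energy nor a distance.

B: So what was on the page?

A: The drawn step is `C[C@:7]1([CH:5]=O)[CH:3]=[CH:4][CH:1]=[C:9]1c1ccc(Cl)cc1>>C[C:7]1=[CH:3][CH:4]=[CH:1][C@@:9]1(c1ccc(Cl)cc1)[CH:5]=O`.

B: What can one read off that?

A: The ring of the reactant has five carbons. Going round it, the atoms are C7, C3, C4, C1 and C9. C7 is the saturated ring carbon of the reactant, and it carries the methyl group and the formyl carbon C5. C9 carries the chlorophenyl group and ends the diene. C5-C9 forms and C5-C7 breaks. As drawn, C7-C3 rises to a double bond and C1-C4 rises to a double bond, while C9-C1 drops to a single bond and C4-C3 drops to a single bond. As drawn, from left to right, this step is a [1,5]-sigmatropic shift of an acyl group around a cyclopentadiene ring.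

B: What height of climb did the forecaster go for, and on what grounds?

A: The forecaster reasoned that the carbonyl could accept electron density from the diene in a bridged transition state. It expected that to bring the barrier below what an alkyl group would need.

B: And the geometry of that bridge?

A: C5 should sit roughly above the bond between C7 and C9 with a long partial bond to each.

B: Was the bridge expected to be even?

A: The forecaster reasoned that the substituents would break the symmetry a little. The chlorophenyl group was thought to lose its conjugation with the diene, and the methyl group was thought to take the conjugated position. The product should therefore be less stable than the reactant, and the transition state should shift slightly toward the product side. C5-C9 should thus be a little shorter than C5-C7. The forecaster concluded that both partial bonds would be long and comparable and the transition state central.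

B: Now the calculation. How high is the climb?

A: The level is ωB97M-V/def2-TZVP//B3LYP-D3(BJ)/def2-SVP in the gas phase and the energies are given in electronic energy, unless something else is named; a barrier is counted from the minimum at the reactant end of the path. The calculation finds a 17.0 kcal/mol barrier in electronic energy above the minimum at the reactant end of the path at ωB97M-V/def2-TZVP//B3LYP-D3(BJ)/def2-SVP in the gas phase. The blind forecast of 23.0 kcal/mol for the barrier in electronic energy above the minimum at the reactant end of the path at ωB97M-V/def2-TZVP//B3LYP-D3(BJ)/def2-SVP in the gas phase was 6.0 kcal/mol too high.

B: And the energy between the two ends?

A: For the two ends, the computed figure is a reaction energy of 3.6 kcal/mol in electronic energy between the minima at the two ends of the path at ωB97M-V/def2-TZVP//B3LYP-D3(BJ)/def2-SVP in the gas phase.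

B: Take the bond that goes.

A: It sets out from C5-C7 measuring 1.54 Å at the reactant end of the path. The optimised saddle point has C5-C7 measuring 1.93 Å at the transition state. The forecast of 2.22 Å for C5-C7 was 0.29 Å too long.

B: And the bond that arrives?

A: The path ends with C5-C9 measuring 1.56 Å at the product end of the path. Back at the saddle point, the structure has C5-C9 measuring 1.90 Å at the transition state. The forecast of 2.15 Å for C5-C9 was 0.25 Å too long. C5-C9 at the transition state, 1.90 Å, and C5-C7, 1.93 Å, are about the same.

B: How far have these two bonds come in terms of bond order?

A: The bond orders are of Wiberg's kind, in the IAO basis and the charges are IAO charges, at B3LYP-D3(BJ)/def2-SVP. The saddle point carries C5-C9 with a bond order of 0.43 at the transition state and C5-C7 with a bond order of 0.40. C5-C9 has made 47% of its change in bond order, and C5-C7 has made 59% of its change in bond order. On average the two forming and breaking bonds stand at 53% of their change in bond order. The same structure comes with a synchronicity of 0.88 at the transition state.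

B: And the ring?

A: At the transition state the ring holds C7-C3 with a bond order of 1.32 at the transition state and C1-C4 with a bond order of 1.47. It also holds C9-C1 with a bond order of 1.25 and C4-C3 with a bond order of 1.40.

B: Does the path hold anything between its two ends?

A: Along the path the bonds change in one stage.

B: Where on the path does the saddle point stand?

A: The blind forecast that the transition state would be central holds: the saddle point is central.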